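Student: How high is the barrier when `[CH2:7]=[CH:5][C@@H:1]([O:9][C:2]#[N:8])c1cccc(OC)c1` rearranges to `COc1cccc(/C=C/CN=C=O)c1`, and what does the transition state look like?

Tutor: Let me begin with what a forecaster thought who saw only the two drawings. The forecaster pictured a shift around a ring of the reacting atoms, with bond making and bond breaking going on in one cyclic arrangement. The forecaster reasoned that the product's nitrogen-bound group should be the much more stable arrangement, so that the reaction should release a great deal of energy. From that driving force it expected an early transition state. The forming bond was expected to be still long there, and the breaking bond was expected to be only moderately stretched. The forecaster also thought that the aryl ring on C1 would support some positive character at that carbon while the oxygen leaves, and it reasoned that this would let the breaking run somewhat ahead of the making. The forecaster judged the methoxy group to be of minor help from its meta position. The forecaster assumed that this kind of rearrangement has a low barrier, and it expected the aryl group to lower it further.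

Before we turn to the calculation, read the drawings yourself. In the labelled reactant `COc1cccc([C@@H:1]([CH:5]=[CH2:7])[O:9][C:2]#[N:8])c1`, C1 carries the aryl ring, the vinyl group made of C5 and C7, and the oxygen O9. O9 is tied to C2, and C2 is tied to N8 by a triple bond. In the labelled product `COc1cccc(/[CH:1]=[CH:5]/[CH2:7][N:8]=[C:2]=[O:9])c1`, N8 sits on C7. N8-C7 forms. O9-C1 breaks. C1-C5 rises to a double bond, and C5-C7 drops to a single bond. At the other side of the chain C2-O9 rises to a double bond, and C2-N8 drops from a triple to a double bond. The atoms C1, C5, C7, N8, C2 and O9 make up the ring of six atoms at the transition state.

Now the geometry, starting with the oxygen side. The optimised reactant has O9-C1 measuring 1.48 Å at the reactant end of the path, and the saddle point has O9-C1 measuring 2.00 Å at the transition state. The forecast of 1.95 Å for O9-C1 is 0.05 Å shorter than the calculated value and counts as a hit.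

The nitrogen side comes next. In the calculation the new contact appears as N8-C7 measuring 2.67 Å, against N8-C7 measuring 1.44 Å at the product end of the path. For this distance, the blind forecast of 2.20 Å for N8-C7 at the transition state is 0.47 Å shorter than the calculated value.

A length alone does not tell how much of a bond is there, and for that we need bond orders. A word on conventions: charges are IAO charges and bond orders are Wiberg bond orders in the IAO basis, at B3LYP-D3(BJ)/def2-SVP. On that scale O9-C1 stands at 57% of its change in bond order at the transition state, while N8-C7 stands at 11% of its change in bond order. Averaged, the two forming and breaking bonds have made 34% of their change in bond order on average. As to where the saddle point lies on the way from reactant to product, the blind forecast that the transition state would be early holds: this is an early transition state.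

That leaves your question about the height. The conventions once more: barriers are counted from the minimum at the reactant end of the path; unless something else is named they are given in electronic energy, in the gas phase, at ωB97X-D/def2-TZVP//B3LYP-D3(BJ)/def2-SVP. The whole step comes with a reaction energy of -32.2 kcal/mol in electronic energy between the minima at the two ends of the path at ωB97X-D/def2-TZVP//B3LYP-D3(BJ)/def2-SVP in the gas phase. The climb to the saddle point comes out as a 14.1 kcal/mol barrier in electronic energy above the minimum at the reactant end of the path at ωB97X-D/def2-TZVP//B3LYP-D3(BJ)/def2-SVP in the gas phase. Here the blind forecast of 21.0 kcal/mol for the barrier in electronic energy above the minimum at the reactant end of the path at ωB97X-D/def2-TZVP//B3LYP-D3(BJ)/def2-SVP in the gas phase lies 6.9 kcal/mol over the calculated value.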